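How far can the median of a class stand in for one of its members? Let us try it on a small molecule, and let us start, as you do with paper in front of you, from the drawings.

The reactant is `C#C[CH2:3][C:9]#[N:6]`. Look at C3: a methylene carbon that carries an ethynyl group on one side and the cyano group on the other, joined to it through C9. The product is `C#C[CH2:3][N+:6]#[C-:9]`. The ethynyl group is untouched, and C9 and N6 are still joined by a triple bond. What has changed? The cyano group has turned round. C3-C9 breaks and C3-N6 forms, so the nitrile has become an isocyanide, with a formal positive charge on N6 and a formal negative charge on C9. The three reacting atoms, C3, C9 and N6, form a ring of three atoms at the transition state.

Now you want a number for this case before anything is worked out for it. Which reactions may you lean on?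

What makes these reactions one class: C3-N6 forms, and C3-C9 breaks; one reactant molecule; the data set of Grambow, Pattanaik and Green, computed anew at B3LYP-D3(BJ)/def2-SVP. Nothing else is shared by rule. The numbers of the class are counted over 49 of the reactions of this class from the data set of Grambow, Pattanaik and Green that we have computed anew, drawn by lot, each with a path of our own that joins its two ends.

Begin with the geometry. How long is the breaking bond at these saddle points? The card shows a median C3-C9 length of 1.80 Å at the transition states of the class, with a 10th-percentile C3-C9 length of 1.69 Å. What does that say for our molecule? For the breaking bond, the class card's estimate of 1.80 Å for C3-C9 at the transition state, made without this reaction, came out 0.03 Å too short. For the forming bond, the class card's estimate of 1.85 Å for C3-N6 at the transition state, made without this reaction, came out 0.02 Å too short. The optimised saddle point itself has C3-N6 at 1.87 Å and C3-C9 at 1.83 Å at the transition state. As to its place along the path, the transition state is central.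

Now to the energies, and you need to know how they are counted: barriers are counted from the minimum at the reactant end of the path; unless something else is named they are given in electronic energy, in the gas phase, at ωB97M-V/def2-TZVP//B3LYP-D3(BJ)/def2-SVP.

Where does the class sit? Its anchor is a median barrier of the class of 58.4 kcal/mol in electronic energy above the minimum at the reactant end of the path. How wide is the spread around it? At one end stands a 10th-percentile barrier of the class of 50.4 kcal/mol. At the other end stands a 90th-percentile barrier of the class of 62.9 kcal/mol.

How does a median serve when a member is taken out and the others speak for it? The test over the card gives a mean absolute error of 6.3 kcal/mol for the card's own estimate of the barrier in electronic energy (the median of the other members), each member left out in turn. Counted another way, for 45% of the members the left-out estimate lies within two kcal/mol of the calculated barrier.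

And our own reaction? Here the class card's estimate of 58.4 kcal/mol for the barrier in electronic energy above the minimum at the reactant end of the path at ωB97M-V/def2-TZVP//B3LYP-D3(BJ)/def2-SVP in the gas phase, made without this reaction, came out exactly right. Keep in mind what that figure is: a value borrowed from the other members, and a stand-in for a calculation of this molecule.

What does this molecule's own path give? From nitrile to transition state the climb comes out as a 58.4 kcal/mol barrier in electronic energy above the minimum at the reactant end of the path at ωB97M-V/def2-TZVP//B3LYP-D3(BJ)/def2-SVP in the gas phase. And where does the isocyanide end up? The two ends of the path are separated by a reaction energy of 21.4 kcal/mol in electronic energy between the minima at the two ends of the path at ωB97M-V/def2-TZVP//B3LYP-D3(BJ)/def2-SVP in the gas phase.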